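`CC(=O)OC[C:7]1=[CH:1][C@H:9](C)[S:3](=O)(=O)[CH2:5]1>>CC(=O)OC[C:7](/[CH:1]=[CH:9]/C)=[CH2:5].O=[S:3]=O`

`C[C@H:9]1[CH:1]=[C:7](c2cccc(C#N)c2)[CH2:5][S:3]1(=O)=O>>C/[CH:9]=[CH:1]/[C:7](c1cccc(C#N)c1)=[CH2:5].O=[S:3]=O`

As drawn, from left to right, either reaction is a cheletropic loss of sulfur dioxide from a 3-sulfolene to a diene.

The single change between the two structures is the group on C7. The acetoxymethyl member carries a methylene there, and that methylene bears the oxygen of an acetate ester. The 3-cyanophenyl member carries a benzene ring joined directly to C7, with a cyano group at the meta position of that ring. Each reactant is a five-membered ring of four carbons and one sulfur, and the sulfur bears two oxygens. In both members the ring runs C7, C1, C9, S3, C5 and back to C7, with a double bond between C7 and C1 and a methyl group on the stereocentre C9. Two bonds break, C9-S3 and C5-S3, and no bond forms between atoms that were apart. C1-C7 drops to a single bond, while C9-C1 rises to a double bond and C7-C5 rises to a double bond. The changed group stands on an atom that keeps all its neighbours: C7 holds no bond to S3, and it sits next to C5, which loses its bond to S3. The products are sulfur dioxide, which holds S3 and its two oxygens, and an open-chain diene with the carbon chain C9, C1, C7, C5. That diene has the methyl group on C9, a bare methylene at C5, and the changed group on the inner carbon C7, with C9-C1 drawn trans.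

A barrier means, for both members, the height above the reactant at its lowest located minimum; gaps of 1.0 kcal/mol or less are left uncalled; the level B3LYP-D3(BJ)/def2-SVP and the gas phase hold for every barrier here; each structure is optimised at B3LYP-D3(BJ)/def2-SVP, and the harmonic frequencies are computed on it at the same level; 298.15 K and 1 atm, ideal gas, are the conditions of the free energies.

The barriers in electronic energy are 16.2 kcal/mol for the acetoxymethyl member and 18.9 kcal/mol for the 3-cyanophenyl member, a gap of 2.7 kcal/mol with the acetoxymethyl member as the lower.

The acetoxymethyl member comes to a barrier of 15.0 kcal/mol in free energy, the 3-cyanophenyl member to one of 16.3 kcal/mol; the gap is 1.3 kcal/mol, and the lower barrier is the acetoxymethyl member's.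

From electronic energy to free energy the acetoxymethyl member's barrier moves by -1.2 kcal/mol and the 3-cyanophenyl member's by -2.6 kcal/mol; the 3-cyanophenyl member's barrier less the acetoxymethyl member's makes a gap of +2.7 kcal/mol before the change and of +1.3 kcal/mol after, a move of 1.4 kcal/mol.

Across 397 counted pairs of 293 reactions in this class, a single barrier moves by a median of 2.5 kcal/mol, the gap of a pair by a median of 0.4 kcal/mol, signs left aside; eight of ten gaps keep within 1.2 kcal/mol; counted over the 225 pairs whose gap is called in electronic energy: the same order in free energy in 179, the other order in none, too close to call in 46; the count holds this pair too.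

When a further pair of the class is taken up, the gap in electronic energy stands for the gap in free energy, give or take 1.2 kcal/mol in eight cases of ten; against a gap's 0.4 kcal/mol, a barrier's own median move is 2.5 kcal/mol: twice as much or more; these numbers are on the change of the kind of energy alone, not on how true the harmonic treatment is.

Worked on this pair: a move of 1.4 kcal/mol, beyond the 1.2 kcal/mol that eight of ten keep; and the order stands: the lower barrier is the acetoxymethyl member's in electronic energy and in free energy.

How often such an estimate holds was counted on some computed cases of the class; for further cases it may hold less often.

With the geometries unchanged, a better level, ωB97M-V/def2-TZVP, gives electronic barriers of 30.7 kcal/mol for the acetoxymethyl member and 31.9 kcal/mol for the 3-cyanophenyl member. In free energy, by the same corrections as above, they become 29.5 kcal/mol for the acetoxymethyl member and 29.3 kcal/mol for the 3-cyanophenyl member, so there the two barriers are too close to rank.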